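The step is drawn as `[Rh+2:4]<-1<-2<-3<-4(<-[n:6]5c(-c6cc(cc([cH:7]6)OC)OC)nc6c(c5[OH:2])n(C)nc6C)(<-[c]5(C)[c]1(C)[c]2(C)[c]4(C)[c-]53C)[O:3]C(C(C)(C)C)=[O:5]>>[Rh+2:4]<-1<-2<-3<-45(<-[c]6([c]1(C)[c]2([c]4([c-]36C)C)C)C)(<-[O:3]=C([OH:5])C(C)(C)C)<-[n:6]1c(c2c(nc1-c1cc(cc([c:7]51)OC)OC)c(nn2C)C)[OH:2]`. Begin at the far end of the aryl ring, where two methoxy groups stand; one of them sits on the carbon beside C7, which carries H7. The other neighbour of C7 is the ring carbon joined to a pyrimidine, and that pyrimidine, fused to a methylated pyrazole, places N6 between the aryl-bearing carbon and the carbon with the hydroxyl that holds H2. From N6 the walk reaches Rh4. Both energies and geometries were taken from OrbMol v2, a neural network potential. An arrow in the drawing marks a ligand atom that lends electrons to the metal, and neighbouring carbons with arrows are held side-on as one unit. What sits on the metal? In the starting complex Rh4 bears pentamethylcyclopentadienyl and pivalate. N6 joins them, and pivalate holds the metal through O3 while O5 stays off it. It is not drawn, but at the start C7 is in contact with Rh4. In the drawing Rh4-C7 and H7-O5 form while C7-H7 breaks. The change drawn is a metalation of an aromatic carbon by rhodium, with the proton passed to a bound carboxylate. The complex is a cation with one charge, treated without a counterion. This is one step of the cycle, from a complex treated as already formed. The start is the form with one arm of the carboxylate free, and the cost of getting there from the chelate is left out.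

A forecast came first, made from the kind of step, the drawing and a short note on the start, with no number in hand. The forecaster saw a crowded cation and reasoned that, with C7 already touching Rh4, much of the cost of bringing the arene in and opening the carboxylate had been paid, leaving a short concerted proton shift onto the pendant O5. The two methoxy groups, it judged, enriched the aryl ring and strengthened its contact with the cationic metal, and the basic pivalate helped further, while the methoxy beside C7 added some crowding but could turn aside. Against this it weighed H2 on the hydroxyl, which might bond to the free carboxylate oxygen, steady the start and hold O5 back, and it allowed a little cost for twisting the aryl ring in the chelate. It settled on a modest barrier. At the saddle point it pictured the bond from Rh4 to C7 as almost formed, a little longer than in a finished aryl complex, and with a strong base and a fairly balanced transfer it took C7-H7 to be substantially stretched.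

Now the calculation. OrbMol v2 imitates ωB97M-V/def2-TZVPD, and a small network taught at this level on like steps corrected its electronic energies. The electronic energies contain no zero-point energy, while a hydrogen moves in this step. The scale is gas-phase electronic energy, from the starting form. The calculation gives a 9.4 kcal/mol barrier. The path started from a single initial conformer. On the barrier the forecaster offered 9.0 kcal/mol, which is 0.4 kcal/mol too low. End minus start is -0.6 kcal/mol, too little to call one the lower.

Where do the atoms stand along the path? Rh4-C7 reads 2.14 Å at the saddle point, against 2.47 Å in the reactant form and 2.05 Å in the product form. On Rh4-C7 in the transition state the forecaster said 2.19 Å, which is 0.05 Å too long. C7-H7 is 1.09 Å in the reactant form and 1.36 Å at the transition state. The forecast of 1.36 Å for C7-H7 at the saddle met the computed value. At the saddle point H7-O5 is 1.28 Å, in the product form 0.99 Å, and the angle C7-H7-O5 is 175° in the transition structure. The remaining ligand atoms come next. At the saddle point Rh4-N6 stands at 2.10 Å; it is 2.13 Å in the reactant form and 2.10 Å in the product form. At the saddle point Rh4-O3 reads 2.13 Å; it is 2.08 Å in the reactant form and 2.17 Å in the product form. The angles at the metal complete the picture. The angle N6-Rh4-C7 passes from 76° at the saddle point to 78° in the product form, and at the saddle point the angle O3-Rh4-C7 comes to 99°. Finally, how does the hydroxyl on the pyrimidine stand towards pivalate across the step? At the saddle point the distance H2···O3 reads 1.9 Å; it is 1.7 Å in the reactant form and 2.3 Å in the product form.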